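`Fc1ccccc1[C:1]#[N+:3][O-:4].COC[C:5]#[CH:7]>>COC[c:5]1[c:1](-c2ccccc2F)[n:3][o:4][cH:7]1`

`C[C:1]#[N+:3][O-:4].COC[C:5]#[CH:7]>>COC[c:5]1[c:1](C)[n:3][o:4][cH:7]1`

Each of the two reactions drawn here, read from left to right, is a 1,3-dipolar cycloaddition of a nitrile oxide to an alkyne.

What stays the same in the 2-fluorophenyl member and the methyl member is the alkyne and the reacting atoms of the nitrile oxide. The alkyne is methyl propargyl ether: C7 is its terminal carbon and carries a hydrogen, and C5 carries a methoxymethyl group. The other molecule in each member is a nitrile oxide, in which C1 is triply bonded to N3 and N3 is singly bonded to O4, with a formal positive charge on N3 and a formal negative charge on O4. Two bonds form, C1-C5 and O4-C7, and they join the three atoms of the nitrile oxide to the two atoms of the alkyne in a ring of five atoms. C1-N3 and C5-C7, both triple bonds as drawn in the reactants, stand as ring bonds in the products. One group is changed, and it sits on C1, an atom that gains a bond: in the 2-fluorophenyl member C1 carries a benzene ring with fluorine on the ring carbon next to the one attached to C1, and in the methyl member C1 carries a methyl group. The products are isoxazoles, with O4 bonded to N3 in the ring. Each has the methoxymethyl group on C5, a hydrogen on C7 and the changed group on C1, which places those two groups on adjacent ring carbons.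

The numbers compared are electronic energies at B3LYP-D3(BJ)/def2-SVP; at 1.0 kcal/mol or less a gap counts as too close to call; one set of geometries, from the gas phase, serves both media; the zero of both barriers is the separated molecules.

The 2-fluorophenyl member's barrier stands at 8.3 kcal/mol and the methyl member's at 9.0 kcal/mol in the gas phase, a gap of 0.7 kcal/mol: too close to call.

In a conductor-like polarizable continuum model of acetonitrile, the 2-fluorophenyl member has a barrier of 10.9 kcal/mol and the methyl member one of 12.4 kcal/mol: the 2-fluorophenyl member has the lower one, by 1.5 kcal/mol.

From the gas phase to the conductor-like model of acetonitrile the 2-fluorophenyl member's barrier moves by +2.6 kcal/mol and the methyl member's by +3.4 kcal/mol; taken as the methyl member's barrier less the 2-fluorophenyl member's, the gap is +0.7 kcal/mol in the gas phase and +1.5 kcal/mol in the conductor-like model of acetonitrile, a move of 0.8 kcal/mol.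

For the 101 pairs counted in this class, which 82 reactions make up, 2.0 kcal/mol is the median size of a barrier's move and 0.3 kcal/mol that of a gap's; eight of ten gaps move by 0.9 kcal/mol or less; among the 51 pairs with a called gap in the gas phase the order is the same in the conductor-like model of acetonitrile for 43, the other way round for none and too close to call for 8; this pair is one of those counted.

Should a further pair of this class come up, the estimate of the gap in the conductor-like model of acetonitrile is the gap in the gas phase, to within 0.9 kcal/mol in eight cases of ten; against a gap's 0.3 kcal/mol, a barrier's own median move is 2.0 kcal/mol: twice as much or more; how true the continuum model is lies outside these numbers.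

Worked on this pair: a move of 0.8 kcal/mol, within the 0.9 kcal/mol that eight of ten keep; too close to call in the gas phase, the pair's order is called in the conductor-like model of acetonitrile: the 2-fluorophenyl member has the lower barrier.

How often such an estimate holds was counted on some computed cases of the class; for further cases it may hold less often.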